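The bonds to be made and broken are named by the labels of `Clc1cccc(C[C:5]#[CH:4])c1.C1CO[BH:6]O1>>Clc1cccc(C/[CH:5]=[CH:4]/[B:6]2OCCO2)c1`: C4-B6 and C5-H6 form, and B6-H6 breaks. The step drawn here, read from left to right, is a hydroboration of an alkyne by a free monomeric borane, boron and hydrogen adding to one side over four centres.

On the left stands `[CH:4]#[C:5]Cc1cccc(Cl)c1`, a benzene ring with two substituents: a chlorine atom and a methylene group, on ring carbons separated by one ring carbon. The methylene group carries the alkyne. Its terminal carbon, C4, bears one hydrogen, and its inner carbon, C5, is joined to the methylene carbon. C4-C5 is drawn as a triple bond on this side. The other reactant, `[BH:6]1OCCO1`, is a five-membered ring of one boron atom, two oxygen atoms and two methylene carbons. Both oxygen atoms are bonded to B6, the boron atom, and the two methylene carbons are bonded to each other. H6 is the third atom bonded to B6.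

On the right stands one molecule, `Clc1cccc(C/[CH:5]=[CH:4]/[B:6]2OCCO2)c1`, which holds the atoms of both reactants. H6 has passed from boron to carbon and stands on the inner alkyne carbon, C5, which also bears the methylene carbon. B6 stands on the terminal carbon, C4, which also bears its own hydrogen, and has the two ring oxygen atoms as its other neighbours. C4-C5 is drawn as a double bond on this side. As drawn, B6 and the methylene carbon lie on opposite sides of that double bond, with H6 on the same side as B6.

The two levels differ in how the energy is computed, not in the structures: the geometries are those of B3LYP-D3(BJ)/def2-SVP; each reaction energy is taken between the separate, relaxed molecules of the two sides; the comparison is of electronic energies in the gas phase. This step's reaction energy reads -54.1 kcal/mol at B3LYP-D3(BJ)/def2-SVP and -49.5 kcal/mol at B3LYP-D3(BJ)/def2-TZVP; that is a shift of +4.6 kcal/mol. Over 155 counted steps of this class, the median shift is +4.6 kcal/mol and eight of ten fall between +4.1 kcal/mol and +5.4 kcal/mol; among those counted, this step lies inside that span. For a further step of this class, the reaction energy at B3LYP-D3(BJ)/def2-TZVP is estimated as the one at B3LYP-D3(BJ)/def2-SVP plus 4.6 kcal/mol; 0.8 kcal/mol is the margin (how far that span reaches from its median); what the margin covers is the shift's spread among the counted steps, not the error of either level. Worked on this step, -54.1 kcal/mol plus 4.6 kcal/mol makes -49.5 kcal/mol: the value at B3LYP-D3(BJ)/def2-TZVP, to the tenth; taken over unchanged, the value at B3LYP-D3(BJ)/def2-SVP would lie 4.6 kcal/mol from the one at B3LYP-D3(BJ)/def2-TZVP.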